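`CC(C)(O)C(O)/[NH+:6]=[C-:5]/C.[CH4:9]`

Two bonds have to be made, C5-H9 and C5-C9, and one has to be broken, C9-H9, in the reaction `CC(C)(O)C(O)/[NH+:6]=[C-:5]/C.[CH4:9]>>CC(C)(O)C(O)[NH:6][CH:5](C)[CH3:9]`. What is called its class here: steps of two public data sets, computed anew, whose bonds form, break and change in order between the same elements and in the same pattern as this one's. One reactant is methane, `[CH4:9]`, in which C9 bears four hydrogens, H9 among them, and nothing else. The other reactant, `C/[C-:5]=[NH+:6]/C(O)C(C)(C)O`, is an open chain with two formal charges as drawn. C5 carries the negative charge and N6 the positive one, and a double bond joins the two. Beyond N6, C5 bears a methyl group and has no hydrogen. N6 bears one hydrogen and a carbon that carries a hydroxyl group and a hydrogen of its own. That carbon is bonded in turn to a carbon with a second hydroxyl group and two methyl groups. Neither hydroxyl oxygen is a labelled atom, and the whole of this side chain stays as drawn through the step. The change falls on C5, N6, C9 and H9. C5 takes up both H9 and C9, two atoms that are bonded to each other in methane: C5-H9 forms, C5-C9 forms and C9-H9 breaks. C9 keeps its three remaining hydrogens. C5-N6 drops to a single bond. At the saddle point three of the four named atoms, C5, C9 and H9, form a ring, and C5-N6 lies outside it. In the product, `C[CH:5]([CH3:9])[NH:6]C(O)C(C)(C)O`, the formal charges are gone: C5 now bears the former H9 and two methyl groups beside N6, and N6 is a neutral amine nitrogen that keeps its hydrogen. Geometries from B3LYP-D3(BJ)/def2-SVP; on them electronic energies in the gas phase, barriers from the separated molecules. This step's barrier is 37.3 kcal/mol at B3LYP/def2-SVP and 32.7 kcal/mol at B3LYP-D3(BJ)/def2-SVP: it moves by -4.6 kcal/mol. In its class, 48 steps computed alike, the same change comes to -4.5 kcal/mol in the median and to between -6.2 kcal/mol and -3.6 kcal/mol in eight of ten: this step lies inside that span. A next step of this class computed alike: its barrier at B3LYP/def2-SVP plus the class's median, give or take 1.7 kcal/mol, is what to expect at B3LYP-D3(BJ)/def2-SVP: it held in eight of ten or more of these steps. For this step the sum is 32.8 kcal/mol and the barrier at B3LYP-D3(BJ)/def2-SVP 32.7 kcal/mol: 0.1 kcal/mol apart, within the allowance; with nothing added the two barriers lie 4.6 kcal/mol apart; this step is one of the 48 steps counted.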